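Which bonds have to be made and broken, label by label, in `C=C[C:4](C(=O)OC)=[N+:9]=[N-:1].FC(F)(F)[C:6]#[CH:7]>>C=C[C@@:4]1(C(=O)OC)[N:9]=[N:1][CH:7]=[C:6]1C(F)(F)F`? The step drawn here, read from left to right, is a 1,3-dipolar cycloaddition of a diazo compound to an alkyne.

Two neutral molecules stand on the left. One is the diazo compound: C4 carries a vinyl group and a methyl ester, with the ester's carbonyl carbon bonded directly to C4. C4 is drawn with a double bond to N9, and N9 is drawn with a double bond to the end nitrogen, N1. N9 has the formal plus charge and N1 the formal minus charge. The other molecule is the alkyne: C6 carries a trifluoromethyl group, C7 carries a hydrogen, and the two carbons share a triple bond.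

Two new bonds are needed. C4-C6 forms, joining the diazo carbon to the alkyne carbon that bears the trifluoromethyl group. N1-C7 forms, joining the end nitrogen to the alkyne carbon that bears the hydrogen. Nothing breaks outright: every pair of atoms bonded on the left is still bonded on the right. C4-N9 drops to a single bond, and C6-C7 is drawn as a double bond in the product.

One molecule stands on the right, and every atom of both reactants is in it, with nothing split off. It has a ring of five atoms, made up of C4, N9, N1, C7 and C6, and it carries no formal charges. C4 now has four single bonds, to N9, C6, the vinyl group and the ester group, and the product is drawn as one of its two mirror forms.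

All energies are electronic energies in the gas phase; both levels are run on one set of geometries, from B3LYP-D3(BJ)/def2-SVP; each reaction energy is taken between the separate, relaxed molecules of the two sides. The reaction energy of this step is -44.1 kcal/mol at B3LYP-D3(BJ)/def2-SVP, -46.5 kcal/mol at ωB97M-V/def2-TZVP: a shift of -2.4 kcal/mol. Among the 479 steps counted for this class, the shift has a median of -2.4 kcal/mol, eight of ten from -4.2 kcal/mol to -0.6 kcal/mol; this step, one of those counted, lies inside that span. With a further step of this class in hand, the estimate of the reaction energy at ωB97M-V/def2-TZVP is the value at B3LYP-D3(BJ)/def2-SVP less 2.4 kcal/mol, allowing 1.8 kcal/mol (how far the span above reaches from its median); the margin is on the shift between the two levels alone, not on how accurate either level is. On this step -44.1 kcal/mol less 2.4 kcal/mol gives -46.5 kcal/mol, which is the value computed at ωB97M-V/def2-TZVP to the tenth.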